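Take the drawing at its word and ask what it actually shows: `[CH2:7]=[S+:9][O-:8].C=CC(=O)[CH:5]=[CH2:6]>>C=CC(=O)[C@H:5]1[O:8][S:9][CH2:7][CH2:6]1`. In the ketone, C5 is the inner carbon of a vinyl group and carries the carbonyl group directly, while C6 is the methylene end of that vinyl group and bears hydrogens alone. Behind the carbonyl stands a second vinyl group, and the drawing leaves it untouched in the product. In the other reactant, C7 is a methylene end doubly bonded to S9, and S9, formally positive, holds O8, formally negative. As drawn, from left to right, this step is a 1,3-dipolar cycloaddition of a sulfine (a thiocarbonyl oxide) to an alkene.

The drawing pairs the carbon end C7 with the methylene C6, and the oxygen end O8 with C5, the carbon bearing the carbonyl group. Two bonds form, C7-C6 and O8-C5, and the product holds a ring of five atoms: C5, O8, S9, C7 and C6. C7-S9 drops to a single bond, and C6-C5 drops to a single bond. S9-O8 is drawn single on both sides. That much is bookkeeping; the drawing is silent on timing and on height, and a sceptic takes neither on trust. The terms come next. What follows is electronic energy at B3LYP-D3(BJ)/def2-SVP in the gas phase wherever nothing else is named, with each barrier counted from the complex of the two partners. By bond order is meant the Wiberg bond order in the IAO basis, by charge the IAO charge.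

Do C7-C6 and O8-C5 change together, or one after the other? Along the path C7-C6 changes before O8-C5. Where on the path does the transition state lie? The transition state lies at 36% of the stretch of the path in which the bonds change, and judged by how far the bond changes have come, the transition state is early. And C7-C6 and O8-C5 themselves at that saddle point: how long, and with what bond order? 36% into the stretch of the path in which the bonds change, the electronic energy at B3LYP-D3(BJ)/def2-SVP in the gas phase stands at 12.5 kcal/mol above the complex of the two partners; C7-C6 is 2.06 Å long (bond order 0.47), O8-C5 is 2.44 Å long (0.22). Which of the two has come further there? C7-C6 is further along than O8-C5 at the transition state. How high is the barrier, and what does a second level make of it? The calculation gives a 12.5 kcal/mol barrier in electronic energy above the complex of the two partners at B3LYP-D3(BJ)/def2-SVP in the gas phase, and beside it stands a 20.7 kcal/mol barrier in electronic energy above the complex of the two partners at ωB97M-V/def2-TZVP//B3LYP-D3(BJ)/def2-SVP in the gas phase.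

The check that remains concerns O8-C5. How long is it, and what is its bond order, toward the close of the stretch? 99% into the stretch of the path in which the bonds change, the electronic energy at B3LYP-D3(BJ)/def2-SVP in the gas phase stands at 26.4 kcal/mol below the complex of the two partners; C7-C6 is 1.54 Å long (bond order 1.00), O8-C5 is 1.60 Å long (0.87). At 99% of that stretch the path is not yet at its end: the energy there lies 10.8 kcal/mol above the minimum at the product end of the path. The step has a reaction energy of -37.2 kcal/mol in electronic energy between the minima at the two ends of the path at B3LYP-D3(BJ)/def2-SVP in the gas phase. A basis as small as def2-SVP describes oxidised sulfur poorly. This step's reaction energy is better taken from ωB97M-V/def2-TZVP, which on the same geometries gives -30.8 kcal/mol.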